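`CCC[C:1]1([C:4](=O)[N:9]=[N+:2]=[N-:3])CC1>>CCC[C:1]1([N:9]=[C:4]=O)CC1.[N:2]#[N:3]`

`O=[C:4]([N:9]=[N+:2]=[N-:3])[C:1]1(c2cc(F)cc(F)c2)CC1>>[N:3]#[N:2].O=[C:4]=[N:9][C:1]1(c2cc(F)cc(F)c2)CC1`

The pair shown is made of two reactions of a single class: from left to right as drawn, a Curtius rearrangement each time.

The single change between the two structures is the group on C1: a propyl group in the propyl member, a 3,5-difluorophenyl group in the 3,5-difluorophenyl member. On the left-hand side of each reaction stands one molecule, an acyl azide on a cyclopropane ring. Ring carbon C1 carries the varied group and the carbonyl carbon C4, and C4 carries the azide chain of N9, N2 and N3. On the right-hand side stand two molecules: an isocyanate, and a nitrogen molecule made of N2 and N3.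

Both members change the same bonds. C1-N9 forms. C1-C4 breaks, and N9-N2 breaks. C4-N9, drawn single on the left-hand side, rises to a double bond. N2-N3 is drawn double on the left-hand side and triple on the right-hand side.

In both members, the varied group sits on C1, an atom whose bonds change, on each side of the reaction. On the left-hand side it stands next to C4, with N9 one atom further off. On the right-hand side it stands next to N9, with C4 one atom further off. N2 and N3 belong to its molecule on the left-hand side and to a separate molecule on the right-hand side. The two fluorine atoms of the 3,5-difluorophenyl group are bonded to its phenyl ring, away from C1.

Only the level changes; the reaction energies stay electronic and in the gas phase; two reaction energies within 1.0 kcal/mol of each other are too close to call; otherwise the more negative one is named as the lower; either member's reaction energy is a difference between the separate, relaxed molecules of the two sides: right-hand side less left-hand side; the structures of reactants and products were optimised once, at B3LYP-D3(BJ)/def2-SVP, and both levels use them.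

The reaction energies at B3LYP-D3(BJ)/def2-SVP are -41.7 kcal/mol (the propyl member) and -40.6 kcal/mol (the 3,5-difluorophenyl member): the propyl member is lower in reaction energy by 1.1 kcal/mol.

At B3LYP-D3(BJ)/def2-TZVP the reaction energy of the propyl member is -46.3 kcal/mol and that of the 3,5-difluorophenyl member -45.6 kcal/mol, 0.7 kcal/mol from each other: no lower member is named.

Subtracting the propyl member's reaction energy from the 3,5-difluorophenyl member's gives the energy of a formal exchange: the 3,5-difluorophenyl member's reaction forwards, the propyl member's backwards.

Putting B3LYP-D3(BJ)/def2-TZVP in place of B3LYP-D3(BJ)/def2-SVP shifts the propyl member's reaction energy by -4.6 kcal/mol and the 3,5-difluorophenyl member's by -5.0 kcal/mol; the difference between the two changes by 0.4 kcal/mol, from +1.1 kcal/mol to +0.7 kcal/mol.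

In this class, where 297 pairs of 203 reactions are counted, by size, reaction energies shift by 4.9 kcal/mol in the median and differences change by 0.2 kcal/mol; eight in ten differences change by no more than 0.5 kcal/mol; a lower member can be named at B3LYP-D3(BJ)/def2-SVP in 148 pairs: at B3LYP-D3(BJ)/def2-TZVP the same member is lower in 136, the other in none, and the call is too close in 12; this pair was itself counted.

If a further pair from the class is to be judged, estimate the difference at B3LYP-D3(BJ)/def2-TZVP by the one at B3LYP-D3(BJ)/def2-SVP; eight times out of ten the two lie within 0.5 kcal/mol; of the 148 ranked pairs the ranking survives in 136; the 0.2 kcal/mol of a difference compares with 4.9 kcal/mol for a reaction energy on its own: at least double; the 0.5 kcal/mol reflects how the differences scatter, not how accurate either level is.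

Held against that rule, this pair's difference changes by 0.4 kcal/mol, within the rule's 0.5 kcal/mol; and a ranking is possible at B3LYP-D3(BJ)/def2-SVP (the propyl member lower) but not at B3LYP-D3(BJ)/def2-TZVP.

How often such an estimate holds was counted on some computed cases of the class; for further cases it may hold less often.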